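A: Start from the reactant, `C[CH:6]([CH:1]=O)[C:7](N)=[O:8]`. C6 carries a methyl group, a hydrogen, the formyl carbon C1 and the amide carbon C7. C7 in turn holds the amino group and the carbonyl oxygen O8.

B: And the product is `C/C=C(\N)OC=O`. What has moved?

A: The formyl group. The C6-C1 bond breaks, and a new bond C1-O8 forms, so the formyl carbon ends up on the oxygen that was the amide carbonyl. C6-C7 rises to a double bond. C7-O8 drops to a single bond.

B: With labels, please, so that I can follow the atoms.

A: `C[CH:6]([CH:1]=O)[C:7](N)=[O:8]>>C/[CH:6]=[C:7](\N)[O:8][CH:1]=O`

B: Four bonds change, then, and they run round C1, C6, C7 and O8. What does that mean for the saddle point?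

A: At the saddle point the reacting atoms form a ring of four atoms. The geometries of the saddle point and of the minima on both sides were optimised at B3LYP-D3(BJ)/def2-SVP; every other level is a single point on those geometries.

B: Then my questions are these. How high is the climb at the geometry's own level, and how does the number move when the level changes?

A: One convention beforehand: unless something else is named, an energy here is an electronic energy at B3LYP-D3(BJ)/def2-SVP in the gas phase, and a barrier is counted from the minimum at the reactant end of the path. For the formyl shift the calculation gives a barrier of 51.6 kcal/mol in electronic energy above the minimum at the reactant end of the path at B3LYP-D3(BJ)/def2-SVP in the gas phase.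

B: And where does the product end of the path lie?

A: The calculation gives a reaction energy of 15.9 kcal/mol in electronic energy between the minima at the two ends of the path at B3LYP-D3(BJ)/def2-SVP in the gas phase.

B: Take away the dispersion term and keep the rest. What is left?

A: Then the calculation gives a barrier of 51.2 kcal/mol in electronic energy above the minimum at the reactant end of the path at B3LYP/def2-SVP//B3LYP-D3(BJ)/def2-SVP in the gas phase. Put as a shift, at B3LYP-D3(BJ)/def2-SVP, in electronic energy, the D3(BJ) dispersion term moves the barrier, counted from the minimum at the reactant end of the path, by 0.4 kcal/mol, which counts as about the same.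

B: And the reaction energy there?

A: The calculation gives a reaction energy of 15.0 kcal/mol in electronic energy between the minima at the two ends of the path at B3LYP/def2-SVP//B3LYP-D3(BJ)/def2-SVP in the gas phase.

B: Now the third level on the same geometries.

A: Here the calculation gives a barrier of 53.5 kcal/mol in electronic energy above the minimum at the reactant end of the path at M06-2X/def2-TZVP//B3LYP-D3(BJ)/def2-SVP in the gas phase. Against the geometry's own level, going from B3LYP-D3(BJ)/def2-SVP to M06-2X/def2-TZVP//B3LYP-D3(BJ)/def2-SVP, in electronic energy in the gas phase, raises the barrier, counted from the minimum at the reactant end of the path, by 1.8 kcal/mol.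

B: And the two ends of the path at that level?

A: The calculation gives a reaction energy of 15.1 kcal/mol in electronic energy between the minima at the two ends of the path at M06-2X/def2-TZVP//B3LYP-D3(BJ)/def2-SVP in the gas phase.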